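In the reaction as drawn, `C/[N:1]=[C:6](c1ccoc1)/[CH:7]=[CH:4]\[O:3][SiH:2](C)C>>C[N:1](/[C:6](c1ccoc1)=[CH:7]\[CH:4]=[O:3])[SiH:2](C)C`, a silicon atom, Si2, carrying two methyl groups and one hydrogen sits on O3, and a methyl group sits on N1. As drawn, from left to right, this step is a 1,5-shift of a silyl group from oxygen to nitrogen.

The reactant is a neutral molecule, and its reacting atoms run along an open chain in the order N1, C6, C7, C4, O3, with Si2 attached at the oxygen end of that chain. N1 is doubly bonded to C6, and this end of the chain is an imine. C6 also carries a furan ring, joined through a ring carbon that is not adjacent to the ring oxygen. C6 is singly bonded to C7, C7 is doubly bonded to C4, and C4 is singly bonded to O3. C7 and C4 each carry one hydrogen and no other group. The oxygen end of the chain is a silyl enol ether. N1 and Si2 share no bond in the reactant: C6, C7, C4 and O3 lie between them along the chain.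

Between the two structures, one bond forms and one breaks. N1-Si2 forms, and O3-Si2 breaks. The four bonds of the chain change their order in turn along it: N1-C6 drops to a single bond, C6-C7 rises to a double bond, C7-C4 drops to a single bond, and C4-O3 rises to a double bond. Si2 keeps its two methyl groups and its hydrogen, and the furan ring keeps all its bonds as drawn.

The product is a neutral isomer of the reactant. N1 now bears the methyl group, Si2 and C6, all by single bonds, and O3 is the oxygen of an aldehyde at C4.

Both barriers count from the reactant at its lowest located minimum, at B3LYP-D3(BJ)/def2-SVP, with geometries and harmonic frequencies of that level, as an ideal gas at 298.15 K and 1 atm; in this class one molecule passes through the saddle point. The Gibbs free energy of activation is the electronic barrier plus the changes in zero-point energy and thermal enthalpy, plus the entropy term, which is minus the temperature times the change in entropy. The barrier goes from 3.6 kcal/mol in electronic energy to 6.1 kcal/mol in free energy: by +2.5 kcal/mol. One molecule keeps its translation and nearly all its rotation: the entropy term alone comes to +2.9 kcal/mol. 46 reactions counted for the class: a median correction of +2.3 kcal/mol, four in five between +1.7 kcal/mol and +3.6 kcal/mol; here it lies inside that range. For a further reaction of the class: its electronic barrier plus 2.3 kcal/mol, margin 1.3 kcal/mol: enough in at least four of five counted reactions. Here: 5.9 kcal/mol by the sum, 6.1 kcal/mol by the calculation: 0.2 kcal/mol apart, inside the margin.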